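Start with what the forecaster had in front of it, and what it lacked. It had the drawn structures, the list of bonds that change, and the question. It had no energy, no length and no charge from any calculation. You are in the same position for the next few minutes, so look at the amine `CC(O)[CH:4](C)[NH:8][CH2:9][CH3:2]`.

What has to happen? The ethyl group on N8 ends in the methyl carbon C2, and C4 on the other side of N8 carries H4. C9-C2 breaks, C4-H4 breaks, and C2-H4 forms, so methane `[CH4:2]` leaves. Which atoms take part? H4, C4, N8, C9 and C2, a ring of five reacting atoms. What stays is `C[C@@H](O)[C-:4](C)[NH+:8]=[CH2:9]`, drawn with a formal negative charge on C4 and a formal positive charge on N8.

Now the reasoning. The forecaster argued that nothing on C4 could spread out the negative charge, since that carbon bears only a methyl group and a hydroxyethyl group, but it was mistaken: C4 also bears the iminium nitrogen N8 and shares the charge with C9 by resonance. It reasoned that a charge-separated product of this kind should lie high above the neutral amine. The forecaster judged the transfer itself to be difficult: the methyl carbon was thought to be a poor acceptor of hydrogen, and the bond from C9 to C2 was thought to be strong and unpolarised. The hydrogen would also have to travel along a bent line in so small a ring. From the two arguments joined, the forecaster expected a barrier above the usual range for fragmentations through a cyclic arrangement. What of the geometry? The forecaster reasoned that a product lying so high should lend its look to the transition state. It therefore expected a late saddle point, with the carbon-carbon bond expected to be stretched a long way and H4 expected to be already removed from C4.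

Turn to the optimised saddle point, and take the hydrogen's old bond as your entry. The amine starts with C4-H4 at 1.11 Å at the reactant end of the path, and the calculation finds C4-H4 at 1.33 Å at the transition state. The forecast of 1.45 Å for C4-H4 came out 0.12 Å too long, which counts as a hit. Where is the hydrogen's new partner? As for the two bonds to H4, C2-H4 at the transition state, 1.49 Å, is longer than C4-H4, 1.33 Å.

Next, the carbon-carbon bond. In the reactant you have C9-C2 at 1.53 Å at the reactant end of the path, and the computed saddle point has C9-C2 at 2.53 Å at the transition state. On this length, the forecast of 2.15 Å for C9-C2 came out 0.38 Å too short.

Lengths are one measure; how far has each bond come in its bonding? A word on definitions: charges are IAO charges and bond orders are Wiberg bond orders in the IAO basis, at B3LYP-D3(BJ)/def2-SVP. By that measure C4-H4 stands at 43% of its change in bond order at the transition state, and C9-C2 stands at 63% of its change in bond order. For the new bond to methane, C2-H4 stands at 43% of its change in bond order. Across the set, the three forming and breaking bonds have made 50% of their change in bond order on average. That brings you to the position of the saddle point on the path: the blind forecast that the transition state would be late does not hold: the saddle point is central.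

How high is the climb? Before any energy, the convention: what follows is electronic energy at ωB97M-V/def2-TZVP on geometries from B3LYP-D3(BJ)/def2-SVP in the gas phase wherever nothing else is named, with each barrier counted from the minimum at the reactant end of the path. Across the levels, the barrier in electronic energy above the minimum at the reactant end of the path in the gas phase, always with the saddle point and the minima on both sides as optimised at B3LYP-D3(BJ)/def2-SVP, comes to 77.7 kcal/mol at B3LYP-D3(BJ)/def2-SVP, 84.9 kcal/mol at M06-2X/def2-TZVP and 85.0 kcal/mol at ωB97M-V/def2-TZVP. The blind forecast of 78.0 kcal/mol for the barrier in electronic energy above the minimum at the reactant end of the path at ωB97M-V/def2-TZVP//B3LYP-D3(BJ)/def2-SVP in the gas phase came out 7.0 kcal/mol too low.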